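`[nH]1[n:7][cH:1][cH:6][c:2]1[C:4]#[CH:5]`

At the saddle point the reacting atoms close a ring of five: H5, C5, C4, C2 and C6. The starting structure `[nH]1[n:7][cH:1][cH:6][c:2]1[C:4]#[CH:5]` carries an ethynyl group on the ring carbon C2, and the terminal alkyne carbon C5 holds H5. C6 is the ring neighbour of C2 and already bears one hydrogen of its own. In the product `N1[N:7]=[CH:1][CH2:6][C+:2]1[C:4]#[C-:5]` the former H5 sits on C6. Two bonds therefore change as drawn: C5-H5 breaks and C6-H5 forms. C5 is left with a formal negative charge, and C2, now bonded to the saturated C6, is drawn with a formal positive charge. Within the ring, C1-N7 ends as a double bond, and C2-C6 drops to a single bond, leaving C6 with single bonds to both of its carbon neighbours. The hydrogen thus travels from the end of the side chain to a ring position three carbons away along the chain C5, C4, C2, C6.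

The saddle point and the minima on both sides of it were optimised at B3LYP-D3(BJ)/def2-SVP, and every other level is a single point on those structures. For the energies one convention applies: unless something else is named, an energy here is an electronic energy at B3LYP-D3(BJ)/def2-SVP in the gas phase, and a barrier is counted from the minimum at the reactant end of the path.

How high is the barrier for this hydrogen shift, and how much does the number move when the level is changed? What does the dispersion term contribute, and what does each of the two levels with another basis set do to the barrier?

The dispersion term comes first: at B3LYP-D3(BJ)/def2-SVP, in electronic energy, the D3(BJ) dispersion term moves the barrier, counted from the minimum at the reactant end of the path, by 0.8 kcal/mol, which counts as about the same. For the next level, the calculation gives the following shift: set against B3LYP-D3(BJ)/def2-SVP, M06-2X/def2-TZVP//B3LYP-D3(BJ)/def2-SVP raises the barrier, counted from the minimum at the reactant end of the path, by 2.0 kcal/mol, both in electronic energy in the gas phase. For the remaining level, set against B3LYP-D3(BJ)/def2-SVP, ωB97M-V/def2-TZVP//B3LYP-D3(BJ)/def2-SVP lowers the barrier, counted from the minimum at the reactant end of the path, by 1.4 kcal/mol, both in electronic energy in the gas phase.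

The barriers themselves come next, in the same order of levels. The calculation gives a barrier of 103.7 kcal/mol in electronic energy above the minimum at the reactant end of the path at B3LYP-D3(BJ)/def2-SVP in the gas phase. With the dispersion term left out, it gives a barrier of 104.5 kcal/mol in electronic energy above the minimum at the reactant end of the path at B3LYP/def2-SVP//B3LYP-D3(BJ)/def2-SVP in the gas phase. The third value is a barrier of 105.7 kcal/mol in electronic energy above the minimum at the reactant end of the path at M06-2X/def2-TZVP//B3LYP-D3(BJ)/def2-SVP in the gas phase. The fourth is a barrier of 102.3 kcal/mol in electronic energy above the minimum at the reactant end of the path at ωB97M-V/def2-TZVP//B3LYP-D3(BJ)/def2-SVP in the gas phase.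

How much energy separates the charge-separated product from the starting pyrazole? At the geometry's own level the calculation gives a 57.7 kcal/mol reaction energy in electronic energy between the minima at the two ends of the path at B3LYP-D3(BJ)/def2-SVP in the gas phase. The same method with its dispersion term removed gives a 58.3 kcal/mol reaction energy in electronic energy between the minima at the two ends of the path at B3LYP/def2-SVP//B3LYP-D3(BJ)/def2-SVP in the gas phase. Next comes a 60.3 kcal/mol reaction energy in electronic energy between the minima at the two ends of the path at M06-2X/def2-TZVP//B3LYP-D3(BJ)/def2-SVP in the gas phase. The series closes with a 57.3 kcal/mol reaction energy in electronic energy between the minima at the two ends of the path at ωB97M-V/def2-TZVP//B3LYP-D3(BJ)/def2-SVP in the gas phase.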